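The forecaster could see the structures, the bonds that change, the level, the medium and the question being asked. It could see no number from the calculation: no energy, no length, no bond order. So I start where it started, with the step as drawn: `C[CH:5]=[N+:9]=[N-:1].C[C:3](C(=O)C(F)(F)F)=[CH2:2]>>C[C@@H:5]1[N:9]=[N:1][C@@:3](C)(C(=O)C(F)(F)F)[CH2:2]1`.

The step drawn here, read from left to right, is a 1,3-dipolar cycloaddition of a diazo compound to an alkene.

Partner A is `C[CH:5]=[N+:9]=[N-:1]`, which bears N1, C5 and N9, and partner B is `[CH2:2]=[C:3](C)C(=O)C(F)(F)F`, which bears C2 and C3.

Reading the drawing: in partner A, C5 carries a methyl and is joined to N9, and N9 is joined to the terminal N1. In partner B, C3 carries a methyl and the trifluoroacetyl group and is double-bonded to the methylene end C2. Two bonds form, C5-C2 and N1-C3, and the product has a ring of five atoms. C5-N9 and C2-C3 each drop to a single bond.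

Now the forecaster's line of thought, kept short. The forecaster reasoned that the trifluoroacetyl group on C3 would pull electron density out of the double bond and leave C2 as the electrophilic end. It reasoned that C5 would attack C2 as the nucleophilic end of the dipole. The forecaster judged that N1 would be a weak nucleophile and that C3 would be a poor target with its two substituents. It expected C5-C2 to be fairly advanced at the saddle point while N1-C3 would stay long. The forecaster argued that the ketone would make the alkene very reactive toward the dipole and that ring formation should release energy. Both points should pull the barrier from the prereactive complex down, and the substitution at C3 should push it up again. The forecaster concluded that one bond would be partly formed and the other barely begun at the saddle point, and that the transition state would lie early on the path.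

Now the calculation. The path has a single stage. The transition state here has the carbonyl of the trifluoroacetyl group s-trans to the C2-C3 double bond, with the reacting atoms forming a ring of five atoms.

Geometry comes next. The saddle point shows C5-C2 measuring 2.15 Å at the transition state. The forecast of 2.17 Å for C5-C2 came out 0.02 Å too long, which counts as a hit.

For the other forming bond the optimised structure has N1-C3 measuring 2.53 Å. The forecast of 2.55 Å for N1-C3 came out 0.02 Å too long, which counts as a hit.

For scale, the ring at the far end has C5-C2 measuring 1.55 Å at the product end of the path and N1-C3 measuring 1.53 Å.

For the electronic side of these notes, the charges are IAO charges and the bond orders are of Wiberg's kind, in the IAO basis, at B3LYP-D3(BJ)/def2-SVP. The forming bonds appear as C5-C2 with a bond order of 0.39 at the transition state and N1-C3 with a bond order of 0.17. Beside them stand C5-N9 with a bond order of 1.26, C2-C3 with a bond order of 1.49 and N9-N1 with a bond order of 2.35.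

How far has each forming bond come at that point? C5-C2 has made 38% of its change in bond order, and N1-C3 has made 17% of its change in bond order. On timing, along the path C5-C2 changes before N1-C3. The two forming bonds have made 28% of their change in bond order on average at the transition state. The blind forecast that the transition state would be early holds: the saddle point is early.

Charges go down in pairs, reactant end beside saddle point, one atom at a time. The diazo carbon has a charge of -0.22 e on C5 at the reactant end of the path and a charge of -0.11 e on C5 at the transition state. The terminal nitrogen has a charge of -0.15 e on N1 at the reactant end of the path and a charge of -0.07 e on N1 at the transition state. The methylene end has a charge of -0.26 e on C2 at the reactant end of the path and a charge of -0.26 e on C2 at the transition state. The substituted alkene carbon has a charge of -0.03 e on C3 at the reactant end of the path and a charge of -0.08 e on C3 at the transition state.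

Energies come in from here on. For all of them, the level is ωB97M-V/def2-TZVP//B3LYP-D3(BJ)/def2-SVP in the gas phase, the energies are given in electronic energy and a barrier is counted from the complex of the two partners, unless something else is named.

What do the frontier orbitals look like? On one side sit the HOMO of partner A at -5.7 eV at B3LYP-D3(BJ)/def2-SVP and the LUMO of partner A at -1.2 eV at B3LYP-D3(BJ)/def2-SVP. On the other side sit the HOMO of partner B at -7.8 eV at B3LYP-D3(BJ)/def2-SVP and the LUMO of partner B at -2.4 eV at B3LYP-D3(BJ)/def2-SVP. The gap from the HOMO of partner A to the LUMO of partner B at B3LYP-D3(BJ)/def2-SVP, 3.3 eV, is smaller than the gap from the HOMO of partner B to the LUMO of partner A at B3LYP-D3(BJ)/def2-SVP, 6.6 eV.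

And what does it cost to reach the saddle point? Partner A carries an electronic distortion energy of partner A of 13.1 kcal/mol at B3LYP-D3(BJ)/def2-SVP in the gas phase. Partner B carries an electronic distortion energy of partner B of 6.6 kcal/mol at B3LYP-D3(BJ)/def2-SVP in the gas phase. Against these stands an electronic interaction energy of -18.7 kcal/mol between the two distorted partners at the transition state at B3LYP-D3(BJ)/def2-SVP in the gas phase.

Across the whole step the calculation gives a -33.0 kcal/mol reaction energy in electronic energy between the minima at the two ends of the path at ωB97M-V/def2-TZVP//B3LYP-D3(BJ)/def2-SVP in the gas phase.

The climb itself comes out as a 10.0 kcal/mol barrier in electronic energy above the complex of the two partners at ωB97M-V/def2-TZVP//B3LYP-D3(BJ)/def2-SVP in the gas phase. The blind forecast of 12.5 kcal/mol for the barrier in electronic energy above the complex of the two partners at ωB97M-V/def2-TZVP//B3LYP-D3(BJ)/def2-SVP in the gas phase came out 2.5 kcal/mol too high.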